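Look at `CC(=O)OC[C:7](=O)[O:8]/[CH:1]=[CH:9]\[CH:3]=[N:5]\C>>CC(=O)OC[C:7](=O)[N:5](C)/[CH:3]=[CH:9]\[CH:1]=[O:8]` and ask which bonds have to be made and broken. N5-C7 forms and O8-C7 breaks. The step drawn here, read from left to right, is a 1,5-shift of an acyl group from oxygen to nitrogen.

What are you starting from? The reactant is an open chain of five atoms, O8, C1, C9, C3 and N5, with an ester oxygen at one end and an imine nitrogen at the other. O8 is bound to C7, the carbonyl carbon of an acetoxyacetyl group, and N5 bears a methyl group. The chain's two double bonds as drawn are C1-C9 and N5-C3, with O8 and C3 cis across C1-C9.

And the product? It is an amide, with C7 as its carbonyl carbon and N5 as its nitrogen. The other end of the chain is an aldehyde, with O8 as its oxygen. Reactant and product are isomers.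

What becomes of the double bonds? C1-O8 rises to a double bond and C3-C9 rises to a double bond, while N5-C3 drops to a single bond and C9-C1 drops to a single bond. Across the new C3-C9 double bond, N5 and C1 are drawn cis.

In this class one molecule becomes another; for both reaction energies the reactant side's energy is taken off the product side's: a difference between the reactant and the product, each at its lowest located minimum; the geometries, the harmonic frequencies and the energies all come from one level, B3LYP-D3(BJ)/def2-SVP in the gas phase. For this step the calculation gives a reaction energy of -8.6 kcal/mol in electronic energy and of -7.7 kcal/mol with zero-point energy: its correction is +0.9 kcal/mol. Zero-point energy is what vibrations hold even at absolute zero; no molecule is gained or lost here, so the correction reflects stiffer or softer vibrations, not more or fewer of them. Whatever the class, over 14,077 computed steps in which one molecule becomes another, the largest with 26 non-hydrogen atoms, the median of the corrections is 0.0 kcal/mol and four in five fall between -0.9 kcal/mol and +1.8 kcal/mol; without a class to go by, the estimate is the electronic reaction energy itself, give or take 1.8 kcal/mol. Counting this class alone, 156 steps give a median correction of +0.8 kcal/mol, four in five between +0.3 kcal/mol and +1.3 kcal/mol; this step's own correction lies inside that range. To estimate the reaction energy with zero-point energy of a further step of this class, add 0.8 kcal/mol to its electronic reaction energy and allow 0.5 kcal/mol, as far as that range reaches from the median; such a margin covers the correction alone and says nothing of how accurate either reaction energy is. Here the rule by the count of molecules leaves -8.6 kcal/mol as it stands, and the calculation gives -7.7 kcal/mol: a gap of 0.9 kcal/mol, inside that rule's margin of 1.8 kcal/mol. The class's rule yields -8.6 kcal/mol plus 0.8 kcal/mol, that is -7.8 kcal/mol, and leaves 0.1 kcal/mol to the computed -7.7 kcal/mol: inside the class's margin of 0.5 kcal/mol; here the class's rule comes nearer.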